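To the forecaster, the separated charges of the substrate were the first thing to weigh on seeing these structures. The reaction as drawn is `N(C(=O)c1cc(n(C)n1)[C@@]([O-:9])(OCC(F)(F)F)[NH+:6]1CCCC1)c1c(cccc1)Cl.c1ccc[nH:10][c:8]1=[O:5]>>O([C@@](c1n(C)nc(c1)C(Nc1c(cccc1)Cl)=O)([OH:9])[N:6]1CCCC1)CC(F)(F)F.[n:10]1[c:8]([OH:5])cccc1`. The substrate has O9 with a negative charge and N6 with a positive charge and H6, both on one carbon that also bears the trifluoroethoxy group. The pyridone has H10 on N10 and O5 on C8. On the right of the arrow, O9-H10 and H6-O5 have formed, while N6-H6 and N10-H10 have broken. What happens here is a proton relay via 2-pyridone which converts a zwitterionic tetrahedral adduct into the neutral form.

The forecaster reasoned that these charges would be poorly stabilised in the gas phase. It reasoned that neutralising them should release a great deal of energy. That release should outweigh the supposed cost of the shuttle leaving as what the forecaster mistook for its less favourable tautomer; in the gas phase the hydroxypyridine is in fact slightly more stable than the pyridone. The forecaster concluded that a step so strongly downhill should have a low barrier. It expected little more than shifting light atoms to be required. The forecaster judged that O9 should be the strongest base present, and that N10-H10 should be fairly acidic. It expected H10 to be the proton further on at the saddle point, with N10-H10 clearly stretched. The forecaster reasoned that O5 should become strongly basic only once N10 had lost its proton. It expected H6 to sit closer to N6 at the saddle, and it pictured H6-O5 as a short contact and not a finished bond.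

Both energies and geometries rest on OrbMol v2 (a neural network potential). Barriers start from the minimum at the start of the path, in gas-phase electronic energy; at the reactant end the molecules lie together as one complex. For the energy of the whole step, the computation shows a reaction energy that comes to -2.2 kcal/mol between the minima at either end, where the products remain together as one complex. At this level, and between these complexes, the step is less downhill than the forecaster expected. The climb comes out as a barrier of 5.6 kcal/mol. The blind forecast of 2.5 kcal/mol for the barrier lies 3.1 kcal/mol under the calculated value. The start is one located arrangement of the partners, in one conformer, which need not be the lowest.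

Now the geometry. The reactant has N6-H6 measuring 1.05 Å at the start of the path and N10-H10 at 1.05 Å in the path's first minimum. Bond orders are of Wiberg's kind, computed with GFN2-xTB. Around O9 the saddle point shows an O9-H10 length of 1.16 Å in the transition structure and an O9-H10 bond order of 0.48. O9 bears the former H10 in the product, with O9-H10 measuring 0.99 Å in the path's last minimum. Around N6 the optimised structure shows N6-H6 at 1.17 Å in the transition structure and an N6-H6 bond order of 0.57. On the pyridone ring, the saddle point carries an O5-C8 bond order of 1.34. At N10 the same structure has an N10-H10 bond order of 0.38 and N10-H10 at 1.33 Å in the transition state. The forecast of 1.30 Å for N10-H10 is 0.03 Å shorter than the calculated value.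

That leaves H6 on its new partner. O5 bears the former H6 in the product, with H6-O5 measuring 1.00 Å at the end of the path. Around O5 the saddle point has an H6-O5 bond order of 0.32 at the saddle point and H6-O5 at 1.33 Å at the saddle. The forecast of 1.45 Å for H6-O5 is 0.12 Å longer than the calculated value. The potential was built to copy ωB97M-V in def2-TZVPD. A fit to DFT on similar steps lowered the energy of the saddle point by three tenths of a kcal/mol. The electronic energies hold no zero-point energy, and a hydrogen moves in this step.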